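Two reactions, side by side: `O=[C:3]([CH:4]=[N+:2]=[N-:6])[CH2:9]CF>>[N:6]#[N:2].O=[C:3]=[CH:4][CH2:9]CF` for the fluoro member and `O=[C:3]([CH:4]=[N+:2]=[N-:6])[CH2:9]COc1ccccc1>>[N:6]#[N:2].O=[C:3]=[CH:4][CH2:9]COc1ccccc1` for the phenoxy member.

The two reactions shown share their class: either one, taken from left to right as drawn, is a Wolff rearrangement.

One swap separates the two: the chain of the fluoro member ends in a fluorine atom, and that of the phenoxy member ends in a phenoxy group, attached through its oxygen. Left-hand side of each: one molecule, a diazo ketone. C3 is the carbonyl carbon, bonded to C4 and C9. C4 carries one hydrogen and the diazo unit, with N2 attached to C4 and N6 at the end. Right-hand side of each: two molecules, dinitrogen built from N2 and N6, and a ketene with its oxygen on C3.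

The bond changes are the same in both members. A new C9-C4 bond forms. C9-C3 breaks. C4-N2 breaks. C3-C4 rises to a double bond. N2-N6, drawn double on the left, is drawn triple on the right.

The changed group stands on the unlabelled carbon bonded to C9, on each side of the arrow. That puts it one carbon away from C9, not on a reacting atom but on a neighbour of one. C9 hangs from C3 on the left-hand side and from C4 on the right.

The four numbers rest on the structures optimised at B3LYP-D3(BJ)/def2-SVP; one definition serves both members: right-hand side less left-hand side, taken between the separate, relaxed molecules of the two sides; lower means more negative or less positive, and a lower member is named only where the two differ by more than 1.0 kcal/mol; neither the kind of energy nor the medium changes: each number is an electronic reaction energy in the gas phase.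

At B3LYP/def2-SVP the reaction energy of the fluoro member is -24.7 kcal/mol and that of the phenoxy member -26.0 kcal/mol; the difference comes to 1.3 kcal/mol, and the lower value belongs to the phenoxy member.

The reaction energies at B3LYP-D3(BJ)/def2-SVP are -21.6 kcal/mol (the fluoro member) and -21.6 kcal/mol (the phenoxy member); the two are the same to the tenth: too close to call.

The difference, the phenoxy member's reaction energy less the fluoro member's, is what a formal exchange would cost or give: the phenoxy member's reaction forwards together with the fluoro member's backwards.

The shifts from B3LYP/def2-SVP to B3LYP-D3(BJ)/def2-SVP are +3.1 kcal/mol (the fluoro member) and +4.4 kcal/mol (the phenoxy member): the difference goes from -1.3 kcal/mol to 0.0 kcal/mol, a change of 1.3 kcal/mol.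

The count for this class covers 135 pairs built from 108 reactions: the median sizes are 2.8 kcal/mol for the shift of a reaction energy and 0.5 kcal/mol for the change of a difference; in eight pairs out of ten the change stays at 0.9 kcal/mol or less; ranking is possible at B3LYP/def2-SVP for 73 pairs: at B3LYP-D3(BJ)/def2-SVP the ranking comes out the same in 49, opposite in none, too close to call in 24; this pair was itself counted.

For one more pair from the class, estimate the difference at B3LYP-D3(BJ)/def2-SVP by the one at B3LYP/def2-SVP; eight times out of ten the two lie within 0.9 kcal/mol; the lower member stays the lower in 49 of 73 pairs that can be ranked; the 0.5 kcal/mol of a difference compares with 2.8 kcal/mol for a reaction energy on its own: at least double; agreement between the two settings is counted; the accuracy of either level is a separate matter.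

In this pair the difference changes by 1.3 kcal/mol, outside the rule's 0.9 kcal/mol; the phenoxy member lies lower at B3LYP/def2-SVP, while at B3LYP-D3(BJ)/def2-SVP no lower member can be named.

How often such an estimate holds was counted on some computed cases of the class; for further cases it may hold less often.

With the geometries unchanged, a better level, ωB97M-V/def2-TZVP, gives reaction energies of -33.5 kcal/mol for the fluoro member and -34.1 kcal/mol for the phenoxy member.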